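Which groups sit on the reacting atoms of `CSC(=S)O[CH2:6][CH2:9][O:4][C:8](C)=[O:1]>>CSC(=S)O[CH:6]=[CH2:9].C[C:8](=[O:4])[OH:1]`? C6 and C9 are the two carbons of a short chain. C6 bears H6, one further hydrogen and an oxygen that leads to a thiocarbonyl group with a methylthio group on its carbon. C9 bears two hydrogens and O4, which links it to C8, the carbon of an acetate group. On C8 stand O1, the carbonyl oxygen, and a methyl group.

As drawn, from left to right, this step is an ester pyrolysis (syn elimination of an acid from a carboxylic or carbonic ester).

What stands on each side? The left side is one molecule, `CSC(=S)O[CH2:6][CH2:9][O:4][C:8](C)=[O:1]`, an ester at both ends of its chain. The right side has two molecules: `[CH2:9]=[CH:6]OC(=S)SC`, an alkene with the thiocarbonyl group attached through oxygen to C6, and acetic acid, `CC(=O)O`.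

Which bonds are new, and which are gone? H6-O1 forms, H6-C6 breaks and C9-O4 breaks. H6 passes from C6 to O1. C6-C9 rises to a double bond. O4-C8 rises to a double bond, and C8-O1 drops to a single bond. At the transition state, the reacting atoms form a ring of six atoms.

All energies are electronic energies in the gas phase; both levels are run on one set of geometries, from B3LYP-D3(BJ)/def2-SVP; a reaction energy is the difference between the separate, relaxed molecules of the two sides.

This step's reaction energy reads 19.0 kcal/mol at B3LYP-D3(BJ)/def2-SVP and 13.5 kcal/mol at B3LYP-D3(BJ)/def2-TZVP; that is a shift of -5.5 kcal/mol.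

For this class (220 counted steps), shifts run from -6.3 kcal/mol to -4.7 kcal/mol in eight cases of ten, with a median of -5.3 kcal/mol; this step, one of those counted, lies inside that span.

For a further step in this class, the reaction energy at B3LYP-D3(BJ)/def2-TZVP is estimated as the one at B3LYP-D3(BJ)/def2-SVP less 5.3 kcal/mol, with a margin of 1.0 kcal/mol, as far as that span reaches from the median; it is the shift's spread that the margin measures: how near either level comes to the true value is another matter.

On this step: 19.0 kcal/mol less 5.3 kcal/mol gives 13.7 kcal/mol; the calculation at B3LYP-D3(BJ)/def2-TZVP has 13.5 kcal/mol; the two values lie 0.2 kcal/mol apart, inside the margin.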